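The diene `O=S(=O)(c1ccccc1)[C:7]([CH:4]=[CH2:1])=[CH2:8]` carries a phenyl sulfonyl group on its inner carbon C7. That same carbon bears the methylene end C8 through a double bond and is joined on its other side to C4, which leads through a second double bond to the terminal carbon C1. The partner `FC(F)[CH:6]=[O:2]` is an aldehyde: its carbonyl carbon C6 bears a difluoromethyl group and a hydrogen, and O2 is the carbonyl oxygen. The sulfonyl group thus stands directly on a carbon next to C8 and two bonds away from C1, and the difluoromethyl group stands directly on one of the two atoms of the carbonyl.

Closing a ring requires one diene terminus to bond to C6 and the other to O2, and this can happen in two ways. On the meta paths C8-C6 and C1-O2 form, giving `O=S(=O)([C:7]1=[CH:4][CH2:1][O:2][C@H:6](C(F)F)[CH2:8]1)c1ccccc1`. On the para paths C1-C6 and C8-O2 form, giving `O=S(=O)([C:7]1=[CH:4][CH2:1][C@@H:6](C(F)F)[O:2][CH2:8]1)c1ccccc1`. Each drawn product holds a six-membered ring with one oxygen in it. In both, C7-C4 rises to a double bond, and C4-C1, C8-C7 and C6-O2 each drop to a single bond. Each connectivity comes in an exo and an endo form, named for the difluoromethyl group, and in all four the reacting atoms form a ring of six atoms.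

From the structures alone, regiochemistry should decide most. The forecaster reasoned that in the para paths positive character would spread over C4 and C8 and leave the sulfonyl-bearing C7 at a node. The forecaster argued that in the meta paths positive character would have to sit on C7 itself and on C1, and that this would be costly. The forecaster expected that both para paths would lie below both meta paths. Within each regiochemistry the exo placement should be slightly cheaper than the endo placement. The forecaster reasoned that exo would keep the difluoromethyl group away from the diene framework and from the aryl group on sulfur. The forecaster expected that exo para would come lowest, with endo para next, then exo meta, and endo meta highest.

The level is ωB97M-V/def2-TZVP//B3LYP-D3(BJ)/def2-SVP in the gas phase, the energies are given in electronic energy and a barrier is counted from the separated molecules, unless something else is named. On the four barriers, the blind forecast that the barriers would rise in the order the exo para path, the endo para path, the exo meta path and the endo meta path does not hold: in rising order of the barrier in electronic energy above the separated molecules at ωB97M-V/def2-TZVP//B3LYP-D3(BJ)/def2-SVP in the gas phase: the endo para path, 15.2 kcal/mol; the exo para path, 16.3 kcal/mol; the exo meta path, 17.7 kcal/mol; the endo meta path, 18.9 kcal/mol.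

The saddle points themselves come next. Bond orders are Wiberg bond orders in the IAO basis, at B3LYP-D3(BJ)/def2-SVP. On the first connectivity, C8-C6 has made 44% of its change in bond order at the transition state of the exo meta path, and C1-O2 has made 35% of its change in bond order. On average the two forming bonds stand at 39% of their change in bond order, with a synchronicity of 0.89 at the transition state of the exo meta path.

The exo para structure makes the other pair of bonds: C1-C6 has made 44% of its change in bond order at the transition state of the exo para path, and C8-O2 has made 35% of its change in bond order. On average the two forming bonds stand at 39% of their change in bond order, with a synchronicity of 0.89 at the transition state of the exo para path.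

The endo forms repeat these two connectivities. For the meta one, C8-C6 has made 44% of its change in bond order at the transition state of the endo meta path, and C1-O2 has made 34% of its change in bond order. On average the two forming bonds stand at 39% of their change in bond order, with a synchronicity of 0.87 at the transition state of the endo meta path.

For the para one, C1-C6 has made 43% of its change in bond order at the transition state of the endo para path, and C8-O2 has made 34% of its change in bond order. On average the two forming bonds stand at 38% of their change in bond order, with a synchronicity of 0.87 at the transition state of the endo para path. As for the position along the path, the transition state is early in all four paths.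

The verdict begins with the two para forms, which share their bonds and differ in their placement: the endo para path is favoured over the exo para path, of the paths computed, and the barrier in electronic energy above the separated molecules at ωB97M-V/def2-TZVP//B3LYP-D3(BJ)/def2-SVP in the gas phase of the exo para path lies 1.1 kcal/mol above that of the endo para path. Setting the meta connectivity beside that para form, the calculation has it that the barrier in electronic energy above the separated molecules at ωB97M-V/def2-TZVP//B3LYP-D3(BJ)/def2-SVP in the gas phase of the exo meta path lies 2.5 kcal/mol above that of the endo para path. For the endo pair, the barrier in electronic energy above the separated molecules at ωB97M-V/def2-TZVP//B3LYP-D3(BJ)/def2-SVP in the gas phase of the endo para path lies 3.7 kcal/mol below that of the endo meta path. The whole series covers a range of 3.7 kcal/mol between the lowest and the highest value of the barrier in electronic energy above the separated molecules at ωB97M-V/def2-TZVP//B3LYP-D3(BJ)/def2-SVP in the gas phase in the series.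

A second set of barriers stands beside these. The exo meta path has a barrier of 10.7 kcal/mol in electronic energy above the separated molecules at B3LYP-D3(BJ)/def2-SVP in the gas phase on the exo meta path. The exo para path has a barrier of 9.4 kcal/mol in electronic energy above the separated molecules at B3LYP-D3(BJ)/def2-SVP in the gas phase on the exo para path. The endo meta path has a barrier of 10.9 kcal/mol in electronic energy above the separated molecules at B3LYP-D3(BJ)/def2-SVP in the gas phase on the endo meta path. The endo para path has a barrier of 8.2 kcal/mol in electronic energy above the separated molecules at B3LYP-D3(BJ)/def2-SVP in the gas phase on the endo para path.

The two product rings remain. For the four paths, in rising order of the reaction energy in electronic energy between the separate, relaxed molecules of the two sides at ωB97M-V/def2-TZVP//B3LYP-D3(BJ)/def2-SVP in the gas phase: the endo meta path, -38.4 kcal/mol, and the exo meta path, -38.4 kcal/mol, about the same; the endo para path, -36.2 kcal/mol, and the exo para path, -36.2 kcal/mol, about the same. Does the reaction energy go along with the barrier here?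

Among the four paths, in every pair that differs in both, the lower barrier in electronic energy above the separated molecules at ωB97M-V/def2-TZVP//B3LYP-D3(BJ)/def2-SVP in the gas phase goes with the higher reaction energy between the separate, relaxed molecules of the two sides; in two further pairs the barrier differs though the reaction energy does not.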